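On seeing the structures the forecaster thought first of the match between two reacting halves held in one chain. The step in question, as drawn, is `CN(C)[C:7](COC/[CH:1]=[CH:5]/[CH:6]=[CH2:8])=[CH2:9]>>CN(C)[C@@:7]12COC[C@@H:1]1[CH:5]=[CH:6][CH2:8][CH2:9]2`. As drawn, from left to right, this step is an intramolecular Diels-Alder reaction.

Reading the drawing, the chain C1, C5, C6, C8 holds the double bonds C5-C1 and C8-C6, and the third double bond is C9-C7, with a dimethylamino group on C7. A tether of a methylene, an oxygen and a methylene links C1 to C7. Two bonds form, C8-C9 and C1-C7. C6-C5 rises to a double bond, while C8-C6, C5-C1 and C9-C7 each drop to a single bond. The product is a six-membered carbocycle fused to a five-membered ring that contains the oxygen.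

The forecaster judged the match to be poor. It reasoned that an unactivated diene and an electron-rich alkene would offer no strong donor-acceptor pairing. The forecaster thought the tether and the closing five-membered ring would still pay part of the cost. It expected a barrier a little above that of a well-matched activated case and below that of an unactivated intermolecular one. The unsubstituted carbon C9 should be the nucleophilic end of the alkene, and C8 should be its natural partner. The forecaster reasoned that C7 would become a quaternary carbon bearing the dimethylamino group and the tether. It concluded that C1-C7 would trail C8-C9, with C8-C9 fairly advanced and C1-C7 clearly longer. The forecaster concluded that the transition state would be central, since the two bonds averaged would place it roughly midway.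

The calculation can now be taken one point at a time, beginning with the height of the climb. Here the level is ωB97X-D/def2-TZVP//B3LYP-D3(BJ)/def2-SVP in the gas phase, energies are told in electronic energy and a barrier is measured from the minimum at the reactant end of the path, save where something else is named. For this step the calculation gives a 27.9 kcal/mol barrier above the minimum at the reactant end of the path, in electronic energy at ωB97X-D/def2-TZVP//B3LYP-D3(BJ)/def2-SVP in the gas phase. The blind forecast of 24.0 kcal/mol for the barrier in electronic energy above the minimum at the reactant end of the path at ωB97X-D/def2-TZVP//B3LYP-D3(BJ)/def2-SVP in the gas phase came out 3.9 kcal/mol too low. The step as a whole carries a reaction energy of -31.9 kcal/mol between the minima at the two ends of the path, in electronic energy at ωB97X-D/def2-TZVP//B3LYP-D3(BJ)/def2-SVP in the gas phase.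

The geometry of the saddle point comes next. The optimised structure has C8-C9 measuring 2.04 Å at the transition state, and the path closes with C8-C9 measuring 1.53 Å at the product end of the path. The blind forecast of 2.10 Å for C8-C9 at the transition state came out 0.06 Å too long, which counts as a hit. The other new bond appears with C1-C7 measuring 2.52 Å, and the path ends with C1-C7 measuring 1.56 Å at the product end of the path. The blind forecast of 2.45 Å for C1-C7 at the transition state came out 0.07 Å too short, which counts as a hit.

Lengths alone leave open how far the electrons have moved, and a second measure is needed for that. Of that measure, by bond order is meant the Wiberg bond order in the IAO basis, by charge the IAO charge, at B3LYP-D3(BJ)/def2-SVP. The two new bonds stand at a C8-C9 bond order of 0.52 at the transition state and a C1-C7 bond order of 0.21. Along the old diene chain the computed structure has a C6-C5 bond order of 1.39, a C8-C6 bond order of 1.39 and a C5-C1 bond order of 1.52. The former alkene bond carries a C9-C7 bond order of 1.35. Expressed as progress, C8-C9 has made 51% of its change in bond order, and C1-C7 has made 21% of its change in bond order. As for the sequence, along the path C8-C9 changes before C1-C7, and along the path the bonds change in one stage.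

What remains is the place of the saddle point on the path. The two forming bonds have made 36% of their change in bond order on average at the transition state. The blind forecast that the transition state would be central does not hold: the transition state is early.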